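`C1CC1[N+:8](=[CH2:2])[O-:6].C/[N:4]=[CH:3]/CC(F)F`

Start with the ring of five reacting atoms, C2, C3, N4, O6 and N8, in the reaction `C1CC1[N+:8](=[CH2:2])[O-:6].C/[N:4]=[CH:3]/CC(F)F>>C[N:4]1[O:6][N:8](C2CC2)[CH2:2][C@H:3]1CC(F)F`. You can read the changes straight off the drawing. Two bonds form, C2-C3 and O6-N4, and that closes the ring. C2-N8 drops to a single bond, and so does C3-N4. The step drawn here, read from left to right, is a 1,3-dipolar cycloaddition of a nitrone to an imine. This way round is one of two ways in which these two partners could add; calculation alone does not settle which way such partners take in an experiment.

So what is the barrier of this one saddle point? Which number do you quote, and how does that number move when you change the kind of energy or the level of theory? Let us fix a convention first: what follows is electronic energy at ωB97M-V/def2-TZVP on geometries from B3LYP-D3(BJ)/def2-SVP in the gas phase, with each barrier counted from the separated molecules, wherever nothing else is named. On that convention, the calculation gives a 27.5 kcal/mol barrier above the separated molecules, in electronic energy at ωB97M-V/def2-TZVP//B3LYP-D3(BJ)/def2-SVP in the gas phase.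

Now walk through the kinds of energy, starting from that bare electronic value. Count in the zero-point energy and you have a 29.3 kcal/mol barrier above the separated molecules, in electronic energy with zero-point energy at ωB97M-V/def2-TZVP//B3LYP-D3(BJ)/def2-SVP in the gas phase. Enthalpy comes next, with a 28.6 kcal/mol barrier above the separated molecules, in enthalpy at ωB97M-V/def2-TZVP//B3LYP-D3(BJ)/def2-SVP in the gas phase. And free energy? Here you find a 42.3 kcal/mol barrier above the separated molecules, in free energy (harmonic, 1 atm) at ωB97M-V/def2-TZVP//B3LYP-D3(BJ)/def2-SVP in the gas phase. Treat the low modes the other way and you arrive at a 43.3 kcal/mol barrier above the separated molecules, in free energy (low modes after Grimme, 1 atm) at ωB97M-V/def2-TZVP//B3LYP-D3(BJ)/def2-SVP in the gas phase.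

One term needs a definition. The standard state of a free energy for dissolved molecules is the fixed concentration of each species to which that free energy refers. On that footing you read a 40.4 kcal/mol barrier above the separated molecules, in free energy (harmonic, 1 M) at ωB97M-V/def2-TZVP//B3LYP-D3(BJ)/def2-SVP in the gas phase. Its partner with the low modes is a 41.4 kcal/mol barrier above the separated molecules, in free energy (low modes after Grimme, 1 M) at ωB97M-V/def2-TZVP//B3LYP-D3(BJ)/def2-SVP in the gas phase.

Next, hold the geometries still and change the level. What does each level give? One set of structures, the saddle point and the minima on both sides as optimised at B3LYP-D3(BJ)/def2-SVP, gives a barrier in electronic energy above the separated molecules in the gas phase of 19.1 kcal/mol at B3LYP-D3(BJ)/def2-SVP, 26.2 kcal/mol at B3LYP/6-31G(d), 23.0 kcal/mol at M06-2X/6-31G(d), 25.0 kcal/mol at ωB97X-D/6-311+G(d,p) and 27.5 kcal/mol at ωB97M-V/def2-TZVP. Now set each one against the level of the geometry itself. In electronic energy in the gas phase, the change from B3LYP-D3(BJ)/def2-SVP to B3LYP/6-31G(d)//B3LYP-D3(BJ)/def2-SVP raises the barrier, counted from the separated molecules, by 7.1 kcal/mol. Likewise, in electronic energy in the gas phase, the change from B3LYP-D3(BJ)/def2-SVP to M06-2X/6-31G(d)//B3LYP-D3(BJ)/def2-SVP raises the barrier, counted from the separated molecules, by 3.9 kcal/mol. Finally, in electronic energy in the gas phase, the change from B3LYP-D3(BJ)/def2-SVP to ωB97X-D/6-311+G(d,p)//B3LYP-D3(BJ)/def2-SVP raises the barrier, counted from the separated molecules, by 5.9 kcal/mol.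

Where does the step lead? The path ends with a reaction energy that comes to 7.8 kcal/mol between the minima at the two ends of the path, in electronic energy at ωB97M-V/def2-TZVP//B3LYP-D3(BJ)/def2-SVP in the gas phase. The geometry's own level has a reaction energy that comes to 13.2 kcal/mol between the minima at the two ends of the path, in electronic energy at B3LYP-D3(BJ)/def2-SVP in the gas phase. This step's numbers are for its endo transition state.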